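What happens to the bonds between the labelled atoms in `CO[C:5]1=[C:2](OC)[C@H:9](OC(F)(F)F)[C:8]1=O>>CO[C:5](/[C:2](OC)=[CH:9]/OC(F)(F)F)=[C:8]=O`, and what barrier does the calculation give for this step?

The drawing of the reactant, `CO[C:5]1=[C:2](OC)[C@H:9](OC(F)(F)F)[C:8]1=O`, gives the groups at once. C5 and C2, the two ends of the ring double bond, each bear a methoxy group. C9 stands next to C2 and bears one hydrogen and a trifluoromethoxy group; it is drawn as a stereocentre. C8 stands between C9 and C5 and is the carbonyl carbon, with its oxygen as its one substituent. The ring holds four carbons, joined in the sequence C5, C2, C9, C8 and back to C5.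

The step drawn here, read from left to right, is an electrocyclic ring opening of a cyclobutenone to a vinylketene.

All four ring bonds take part in the step. C8-C9 breaks, and it is the one bond lost outright; the two carbons it joined end up at the two ends of an open chain. No bond forms between atoms that stood apart in the reactant. The other three ring bonds stay in place and change their order: C8-C5 rises to a double bond, C2-C9 rises to a double bond, and C5-C2 drops to a single bond. The product, `CO[C:5](=[C:8]=O)/[C:2](=[CH:9]/OC(F)(F)F)OC`, has no ring. New in it are a ketene unit, in which C8 carries its oxygen and a double bond to C5, and a double bond between C2 and C9. C5 and C2 keep their methoxy groups, and C9 keeps its hydrogen and its trifluoromethoxy group. C9 is no longer a stereocentre, and the new C2-C9 double bond is drawn with a defined geometry.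

Gas phase, electronic energies, barriers from the minimum at the reactant end of the path; the geometries come from B3LYP-D3(BJ)/def2-SVP. From B3LYP-D3(BJ)/def2-SVP to B3LYP-D3(BJ)/def2-TZVP this step's barrier goes from 27.1 kcal/mol to 25.8 kcal/mol: by -1.3 kcal/mol. Over 95 steps of the class, computed alike, that change has a median of -1.4 kcal/mol; its middle eight tenths run from -1.9 kcal/mol to -1.1 kcal/mol: this step lies inside that span. What to allow for on a next step of this class computed alike: 0.5 kcal/mol around the barrier at B3LYP-D3(BJ)/def2-SVP with the class's median added, as in eight of ten or more of these steps. For this step the sum is 25.7 kcal/mol and the barrier at B3LYP-D3(BJ)/def2-TZVP 25.8 kcal/mol: 0.1 kcal/mol apart, within the allowance; without the median added the miss is 1.3 kcal/mol; this step is itself among the 95 steps counted.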